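`C[C@@H:8]1[O:6][CH2:2]1`

Start with the groups on the ring of propylene oxide. C8 carries a methyl group and one hydrogen, H8, and it is a stereocentre as drawn. Its ring neighbour C2 is a plain methylene end with two hydrogens and no substituent. O6 links the two carbons and closes the three-membered ring. The step turns this epoxide into an isomer, with the same atoms connected differently: `C[C@@H:8]1[O:6][CH2:2]1>>C[C-:8]=[O+:6][CH3:2]`.

The steps of its class are taken from two public data sets and computed anew: those in which the same pattern of bonds between the same elements forms, breaks and changes in order.

Nothing on this ring beyond the methyl group is a substituent, and the reactant has no formal charges. The reacting atoms are C8, C2, O6 and H8. Two of the bonds at C8 go: C8-H8 breaks, and C8-C2 breaks, which opens the ring. C2-H8 forms, and the hydrogen now sits on the carbon that was the ring partner of C8. C8-O6 rises to a double bond. O6 stays bonded to C2 throughout, and the methyl group stays on C8, so neither of those links is among the bonds that change.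

The product has no ring. O6 bears a formal positive charge and links the new methyl group, built from C2 and the former H8, to C8, which bears the old methyl group and a formal negative charge. The molecule stays neutral overall. C8 has lost the four different groups it held in the epoxide, so the stereocentre is gone.

The geometries come from B3LYP-D3(BJ)/def2-SVP; the barriers, electronic energies in the gas phase, count from the minimum at the reactant end of the path. This step's barrier is 78.3 kcal/mol at M06-2X/def2-TZVP and 76.6 kcal/mol at ωB97M-V/def2-TZVP: it moves by -1.7 kcal/mol. That move has a median of -0.8 kcal/mol in its class (223 steps computed alike) and runs from -2.2 kcal/mol to -0.2 kcal/mol in eight of ten: this step lies inside that span. A next step of this class computed alike: its barrier at M06-2X/def2-TZVP plus the class's median, give or take 1.4 kcal/mol, is what to expect at ωB97M-V/def2-TZVP: it held in eight of ten or more of these steps. On this step itself 78.3 kcal/mol with the median added gives 77.5 kcal/mol, 0.9 kcal/mol from the 76.6 kcal/mol at ωB97M-V/def2-TZVP: within that allowance; taken as it is, the barrier at M06-2X/def2-TZVP misses that at ωB97M-V/def2-TZVP by 1.7 kcal/mol; this step is itself among the 223 steps counted.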